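Start with what sits around the reacting atoms in `COc1cccc([S@:2](=O)[O:7][C:3](C)(C)[C:6]#[CH:4])c1>>COc1cccc([S:2](=O)([CH:4]=[C:6]=[C:3](C)C)=[O:7])c1`. As drawn, from left to right, this step is a [2,3] rearrangement of a propargyl sulfinate to an allenyl sulfone.

On the left, S2 is a sulfinyl sulfur: it carries a doubly bonded oxygen, an aryl ring with a methoxy group meta to the sulfur, and the singly bonded ester oxygen O7. The sulfur is drawn with a defined configuration. O7 leads to C3, a tertiary carbon that bears two methyl groups and the alkyne carbon C6. C6 is triply bonded to C4, the terminal alkyne carbon, which carries one hydrogen.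

The carbon-oxygen bond C3-O7 breaks, and a new bond C4-S2 forms between the sulfur and the alkyne terminus. C4-C6 goes from a triple to a double bond, C6-C3 rises to a double bond, and O7-S2 rises to a double bond. In the product S2 is a sulfone sulfur with two oxygens, the aryl ring and C4 on it, and C6 is the middle carbon of an allene whose ends are C4, with its hydrogen, and C3, with its two methyl groups. At the saddle point S2, O7, C3, C6 and C4 form a ring of five atoms.

Electronic energies in the gas phase, barriers from the reactant at its lowest located minimum; both levels on geometries from B3LYP-D3(BJ)/def2-SVP. The barrier of this step: 30.0 kcal/mol at B3LYP-D3(BJ)/def2-SVP; 23.7 kcal/mol at B3LYP-D3(BJ)/def2-TZVP; the move, -6.3 kcal/mol. The moves of 85 steps computed alike in its class have the median -6.2 kcal/mol; eight of ten are found in the span from -7.2 kcal/mol to -5.6 kcal/mol: this step lies inside that span. For a next step of this class computed alike, add the class's median to its barrier at B3LYP-D3(BJ)/def2-SVP and allow 1.0 kcal/mol either way for the barrier at B3LYP-D3(BJ)/def2-TZVP: eight of ten or more of the counted steps lay inside. This step's own barriers, 30.0 kcal/mol at B3LYP-D3(BJ)/def2-SVP and 23.7 kcal/mol at B3LYP-D3(BJ)/def2-TZVP, differ by 6.3 kcal/mol; once the median is added the distance is 0.1 kcal/mol (the sum: 23.8 kcal/mol): within the allowance. This step does not belong to the 85 steps counted.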